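`CC(C)[C:4](=[O:5])[CH:8]=[C:3]=[O:9].FC(F)(F)[CH:2]=[O:10]`

An isopropyl group sits on the ketone carbon C4 of one reactant and a trifluoromethyl group on the aldehyde carbon C2 of the other, as the drawn reaction has them: `CC(C)[C:4](=[O:5])[CH:8]=[C:3]=[O:9].FC(F)(F)[CH:2]=[O:10]>>CC(C)[C:4]1=[CH:8][C:3](=[O:9])[O:10][C@H:2](C(F)(F)F)[O:5]1`. The step drawn here, read from left to right, is a [4+2] cycloaddition of an alpha-oxoketene with a carbonyl compound to a 1,3-dioxin-4-one.

The left-hand molecule with the isopropyl group carries a ketone, C4 double-bonded to O5, attached through the CH carbon C8 to a ketene unit in which C8, C3 and O9 are joined by two adjacent double bonds. Its partner, trifluoroacetaldehyde, brings the carbonyl group of C2 and O10. The right-hand side is one molecule, and it holds a single six-membered ring with two oxygens in it.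

Two bonds form. O5-C2 is a new bond from the ketone oxygen to the aldehyde carbon, and C3-O10 is a new bond from the central ketene carbon to the aldehyde oxygen. O5-C4 drops to a single bond. C8-C3 drops to a single bond. C2-O10 drops to a single bond. C4-C8 rises to a double bond.

The isopropyl group now stands on an alkene carbon of the ring, and C3 has become the carbonyl carbon of a cyclic ester. C2 is now bonded to two ring oxygens and is drawn as a stereocentre with a defined configuration.

For both reaction energies the reactant side's energy is taken off the product side's: a difference between the separate, relaxed molecules of the two sides; the class is one in which two molecules become one; the geometries, the harmonic frequencies and the energies all come from one level, B3LYP-D3(BJ)/def2-SVP in the gas phase; free energies are for ideal gases at 298.15 K, each species at 1 atm. This step has an electronic reaction energy of -37.0 kcal/mol; in free energy it stands at -16.9 kcal/mol: a correction of +20.1 kcal/mol. By itself the entropy term is +16.3 kcal/mol: of two molecules' translation and rotation only one molecule's is left in the product; beside the entropy term stands +3.8 kcal/mol of zero-point energy and thermal enthalpy. Over all 22,021 computed steps in which two molecules become one, whatever their class, none larger than 28 non-hydrogen atoms, the median of the corrections is +18.1 kcal/mol and four in five fall between +16.1 kcal/mol and +19.7 kcal/mol; for a similar step of a class not counted here: add 18.1 kcal/mol to its electronic reaction energy; margin 2.0 kcal/mol. That margin comes from the classes counted, most of them cycloadditions, and does not hold for every class: many steps that join two molecules add only about 15 kcal/mol. +19.7 kcal/mol is the median correction of 473 counted steps of this one class; four in five of them lie from +18.8 kcal/mol to +20.5 kcal/mol; this step's own correction lies inside that range. To estimate the reaction energy in free energy of a further step of this class, add 19.7 kcal/mol to its electronic reaction energy and allow 0.9 kcal/mol (how far that range reaches from its median); it is the correction's spread that the margin measures: how accurate the reaction energy is at this level is another matter. For this step the coarser estimate is -18.9 kcal/mol, the computed value -16.9 kcal/mol: 2.0 kcal/mol away, inside the coarser rule's margin of 2.0 kcal/mol. The class's rule, worked likewise: -37.0 kcal/mol plus 19.7 kcal/mol gives -17.3 kcal/mol, 0.4 kcal/mol from the computed -16.9 kcal/mol, inside the class's margin of 0.9 kcal/mol; of the two the class's rule lands nearer.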